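`FC(F)(F)/[CH:7]=[CH:5]/[CH:2]=[CH2:8].O=C1C=C(Br)C(=O)[CH:4]=[CH:6]1`

Take one change and nothing else: the group on C7 of the diene is a trifluoromethyl group in one member and a methyl group in the other. Here is the trifluoromethyl member as drawn: `FC(F)(F)/[CH:7]=[CH:5]/[CH:2]=[CH2:8].O=C1C=C(Br)C(=O)[CH:4]=[CH:6]1>>O=C1C=C(Br)C(=O)[C@@H:4]2[CH2:8][CH:2]=[CH:5][C@@H:7](C(F)(F)F)[C@H:6]12`. The methyl member has the diene `[CH2:8]=[CH:2]/[CH:5]=[CH:7]/C` in its place and meets the same dienophile, `O=C1[CH:6]=[CH:4]C(=O)C(Br)=C1`. What do you see forming? Two bonds, C8-C4 and C7-C6, and they close a ring of six atoms, while C2-C5 rises to a double bond and C2-C8, C5-C7 and C4-C6 drop to single bonds. Where does the group sit? On C7, an atom that gains a bond in this step.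

That leaves two questions open. What does the swap do to the barrier? And what do you find at each transition state, bond by bond?

Unless something else is named, an energy here is an electronic energy at ωB97M-V/def2-TZVP on geometries from B3LYP-D3(BJ)/def2-SVP in the gas phase, and a barrier is counted from the separated molecules. The members are compared by their exo transition states, and the endo ones are left out. Start with the barrier. In the calculation, going from the methyl member to the trifluoromethyl member raises the barrier in electronic energy above the separated molecules at ωB97M-V/def2-TZVP//B3LYP-D3(BJ)/def2-SVP in the gas phase by 5.5 kcal/mol, from 14.0 kcal/mol to 19.5 kcal/mol.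

Now open up each transition state, and keep the meaning of the terms in front of you: by bond order is meant the Wiberg bond order in the IAO basis, by charge the IAO charge, at B3LYP-D3(BJ)/def2-SVP. The group stands on C7. The bond to ask about now is C7-C6. How long is it in each member in the optimised structures? C7-C6 at the transition state of the methyl member, 2.38 Å, is longer than that bond at the transition state of the trifluoromethyl member, 2.32 Å. Then the other new bond, C8-C4, at the methylene end of the diene: how long is that one? C8-C4 at the transition state of the methyl member, 2.12 Å, is shorter than that bond at the transition state of the trifluoromethyl member, 2.20 Å.

How do the two bonds compare within a member? C7-C6 at the transition state of the methyl member, 2.38 Å, is longer than C8-C4, 2.12 Å. C8-C4 at the transition state of the trifluoromethyl member, 2.20 Å, is shorter than C7-C6, 2.32 Å. How far has each bond come in the trifluoromethyl member? At the transition state of the trifluoromethyl member, C8-C4 and C7-C6 are about equally far along. And where on the path do the two saddle points stand? The transition state is early in both members.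

Now the charges, member against member. Take C7: the charge on C7 at the transition state of the trifluoromethyl member, -0.17 e, is more negative than that at the transition state of the methyl member, -0.06 e. Then C6: the charge on C6 at the transition state of the methyl member, -0.20 e, is more negative than that at the transition state of the trifluoromethyl member, -0.17 e. At the two ends of the other new bond, the two members are about the same in the charge on C8 and the charge on C4, all at the transition state.

Where does each member end up? As computed, the reaction energy in electronic energy between the separate, relaxed molecules of the two sides at ωB97M-V/def2-TZVP//B3LYP-D3(BJ)/def2-SVP in the gas phase for the methyl member, -43.9 kcal/mol, is higher than that for the trifluoromethyl member, -46.2 kcal/mol.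

And the C7-C6 distance at the transition state: does it go along with the barrier in this pair?

In this pair the lower barrier in electronic energy above the separated molecules at ωB97M-V/def2-TZVP//B3LYP-D3(BJ)/def2-SVP in the gas phase goes with the longer C7-C6 distance at the transition state.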